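`COC(=O)[C@H:3]1O[CH2:5][CH:9]=[CH:6]1`

The methyl ester group sits on C3, and the ring oxygen is bonded to both C3 and C5, in `COC(=O)[C@H:3]1O[CH2:5][CH:9]=[CH:6]1>>COC(=O)[c:3]1o[cH:5][cH:9][cH:6]1.[H][H]`. The step drawn here, read from left to right, is a loss of dihydrogen from a five-membered ring (a 1,4-elimination across the ring). Left side, `COC(=O)[C@@H:3]1[CH:6]=[CH:9][CH2:5]O1`: a dihydrofuran ring carrying that ester. C3 holds H3 as its one hydrogen and is a stereocentre as drawn. C5 is a ring methylene, holding H5 and one further hydrogen. C6 and C9 share the ring's double bond. Right side: `COC(=O)[c:3]1[cH:6][cH:9][cH:5]o1`, a furan ring with the ester on C3, plus `[H][H]`, dihydrogen, built from H3 and H5. H3-H5 is the new bond; H3-C3 and C5-H5 are gone. On the product side, C3 has no hydrogen and is no stereocentre, and C5 has one hydrogen. C3-C6 and C9-C5 gain double-bond character, and C6-C9 drops to a single bond. By reaction energy is meant the difference between the separate, relaxed molecules of the two sides; the energies are electronic, in the gas phase; one set of geometries, optimised at B3LYP-D3(BJ)/def2-SVP, serves both levels. This step's reaction energy reads 6.7 kcal/mol at B3LYP/def2-SVP and 8.7 kcal/mol at B3LYP-D3(BJ)/def2-SVP: a shift of +2.0 kcal/mol. In this class, with 210 steps counted, the shift has its median at +1.7 kcal/mol; +1.4 kcal/mol to +2.1 kcal/mol holds eight of ten; among those counted, this step lies inside that span. For a further step of this class, add 1.7 kcal/mol to the value at B3LYP/def2-SVP, and the result estimates its reaction energy at B3LYP-D3(BJ)/def2-SVP, give or take 0.4 kcal/mol (how far the span above reaches from its median); such a margin covers the move from one level to the other and says nothing of the error left at the second. For this step the rule yields 6.7 kcal/mol plus 1.7 kcal/mol, that is 8.4 kcal/mol; at B3LYP-D3(BJ)/def2-SVP the calculation gives 8.7 kcal/mol, 0.3 kcal/mol away, inside the margin.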